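What can be read off before anything is computed? The azide `N#Cc1cccc([N:8]=[N+:7]=[N-:5])c1` carries a benzene ring on N8, with a cyano group meta to that nitrogen, and N5 at the other end bears no group. The alkyne `C1CC1[C:2]#[CH:3]` carries a cyclopropyl ring on C2, and C3 bears only hydrogen. Neither molecule is symmetric, so two pairings of ends are possible. What has to be known is which pairing each path makes. The substituted carbon at substituted nitrogen path, `N#Cc1cccc([N:8]=[N+:7]=[N-:5])c1.C1CC1[C:2]#[CH:3]>>N#Cc1cccc(-[n:8]2[n:7][n:5][cH:3][c:2]2C2CC2)c1`, forms N8-C2 and N5-C3. The substituted carbon at terminal nitrogen path, `N#Cc1cccc([N:8]=[N+:7]=[N-:5])c1.C1CC1[C:2]#[CH:3]>>N#Cc1cccc(-[n:8]2[n:7][n:5][c:2](C3CC3)[cH:3]2)c1`, forms N8-C3 and N5-C2. Each product holds a five-membered ring of three nitrogens and two carbons.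

What might one have said from these drawings alone? The forecaster reasoned that the cyano group would pull electron density out of the azide. It reasoned that N5 would be the electrophilic end and N8 the nucleophilic end. The forecaster expected that the cyclopropyl group would make C3 the nucleophilic end of the alkyne and C2 the better acceptor. Matching those ends would point toward the substituted carbon at substituted nitrogen path. The forecaster judged that this electronic bias would be weak. It argued that the aryl and cyclopropyl rings would be brought into contact across the forming N8-C2 bond on that path. The forecaster judged that this contact would slightly outweigh the bias. The forecaster expected that the substituted carbon at terminal nitrogen path would have the lower barrier, and that the gap would be small.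

Unless something else is named, an energy here is an electronic energy at ωB97M-V/def2-TZVP on geometries from B3LYP-D3(BJ)/def2-SVP in the gas phase and a barrier is counted from the separated molecules. Turning to the barriers themselves, the blind forecast that the substituted carbon at terminal nitrogen path would have the lower barrier does not hold: the barrier in electronic energy above the separated molecules at ωB97M-V/def2-TZVP//B3LYP-D3(BJ)/def2-SVP in the gas phase on the substituted carbon at substituted nitrogen path, 18.7 kcal/mol, is lower than that on the substituted carbon at terminal nitrogen path, 20.0 kcal/mol. As for the margin, the blind forecast of 1.5 kcal/mol for the gap by which the substituted carbon at terminal nitrogen path would lie below the other, both barriers taken in electronic energy above the separated molecules at ωB97M-V/def2-TZVP//B3LYP-D3(BJ)/def2-SVP in the gas phase, came out 2.8 kcal/mol too large. How wide is the gap, then? The barrier in electronic energy above the separated molecules at ωB97M-V/def2-TZVP//B3LYP-D3(BJ)/def2-SVP in the gas phase of the substituted carbon at terminal nitrogen path lies 1.3 kcal/mol above that of the substituted carbon at substituted nitrogen path. The substituted carbon at substituted nitrogen path is favoured over the substituted carbon at terminal nitrogen path, of the paths computed.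

A sceptic next asks about the two products. How do they compare? The reaction energy in electronic energy between the separate, relaxed molecules of the two sides at ωB97M-V/def2-TZVP//B3LYP-D3(BJ)/def2-SVP in the gas phase on the substituted carbon at substituted nitrogen path, -71.2 kcal/mol, and that on the substituted carbon at terminal nitrogen path, -72.1 kcal/mol, are about the same.

What, then, separates the two transition states? A comparison needs its terms defined: bond orders are Wiberg bond orders in the IAO basis and charges are IAO charges, at B3LYP-D3(BJ)/def2-SVP. The transition state is early in both paths, and the two paths are about the same in the mean share of their change in bond order that the two forming bonds have made and the charge on N5, all at the transition state. Where do they differ? One question is how evenly the two forming bonds have advanced: the synchronicity at the transition state of the substituted carbon at substituted nitrogen path, 0.79, is smaller than that at the transition state of the substituted carbon at terminal nitrogen path, 0.96. Taken bond by bond, at the transition state of the substituted carbon at terminal nitrogen path, N5-C2 and N8-C3 are about equally far along. The aryl-bearing nitrogen comes next: the charge on N8 at the transition state of the substituted carbon at terminal nitrogen path, -0.18 e, is more positive than that at the transition state of the substituted carbon at substituted nitrogen path, -0.21 e. And the alkyne carbons? On the substituted carbon at substituted nitrogen path the calculation has C2 with a charge of 0.02 e at the transition state of the substituted carbon at substituted nitrogen path and C3 with a charge of -0.22 e. The substituted carbon at terminal nitrogen path shows C3 with a charge of -0.20 e at the transition state of the substituted carbon at terminal nitrogen path and C2 with a charge of -0.02 e.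

A sceptic also wants a second set of energies for the same two structures. What do they give? The barrier in electronic energy above the separated molecules at B3LYP-D3(BJ)/def2-SVP in the gas phase on the substituted carbon at substituted nitrogen path, 12.4 kcal/mol, is lower than that on the substituted carbon at terminal nitrogen path, 14.3 kcal/mol.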